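Notes for later. At the reactant end of the path every bond stands as drawn on the left here: `FC(F)(F)[C:6](=[CH2:2])[CH-:9][N+:4]#[C:7]c1cccc(Cl)c1>>FC(F)(F)[C:6]1=[CH:9][N:4]=[C:7](c2cccc(Cl)c2)[CH2:2]1`

Read the left side atom by atom. C2 is a methylene end, double-bonded to C6. C6 also carries the trifluoromethyl group and a single bond to C9. C9 holds one hydrogen and the formal negative charge. Next along the chain sits N4, with the formal positive charge and a triple bond to C7. C7 carries the aryl ring, whose chlorine stands meta to C7. So the open chain runs C2, C6, C9, N4, C7, and nothing joins its two ends, C2 and C7.

As drawn, from left to right, this step is a 1,5-electrocyclisation of a C-vinyl nitrile ylide.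

Now the right side. The product as drawn has a five-membered ring and no formal charges. Going round it, one meets C7, N4, C9, C6, C2 and then C7 again. C7-C2 forms, and that is the one bond the drawing adds. C9-C6 rises to a double bond. C6-C2 drops to a single bond. C7-N4 is triple on the left and double on the right. C2 keeps its two hydrogens and C9 its one, so no hydrogen moves. The trifluoromethyl group stays on C6 and the aryl ring on C7.

The drawing leaves open what happens along the path. The level is B3LYP-D3(BJ)/def2-SVP in the gas phase, the energies are given in electronic energy and a barrier is counted from the minimum at the reactant end of the path, unless something else is named. By bond order is meant the Wiberg bond order in the IAO basis. Along the path the bonds change in one stage.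

Where does the transition state lie? The transition state comes at 32% of the stretch of the path in which the bonds change. The bond to look at there is C7-C2, which joins the two chain ends: 32% into the stretch of the path in which the bonds change, the electronic energy at B3LYP-D3(BJ)/def2-SVP in the gas phase stands at 11.7 kcal/mol above the minimum at the reactant end of the path; C7-C2 is 2.45 Å long (bond order 0.33).

What share of its change in bond order has C7-C2 made at the transition state? At the transition state the forming bond stands at 25% of its change in bond order; under 40% counts as early and over 60% as late, so it is early; the per cent of the stretch measures something else, the place on the way.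

How high is the barrier to joining C7 to C2? The calculation gives an 11.7 kcal/mol barrier in electronic energy above the minimum at the reactant end of the path at B3LYP-D3(BJ)/def2-SVP in the gas phase, and right beside it stands a 9.7 kcal/mol barrier in electronic energy above the minimum at the reactant end of the path at ωB97M-V/def2-TZVP//B3LYP-D3(BJ)/def2-SVP in the gas phase.

At which place on the path does C7-C2 reach the midpoint of its change? C7-C2 reaches half of its change at 50% of the stretch of the path in which the bonds change.

Then C7-C2 once more: 99% into the stretch of the path in which the bonds change, the electronic energy at B3LYP-D3(BJ)/def2-SVP in the gas phase stands at 27.8 kcal/mol below the minimum at the reactant end of the path; C7-C2 is 1.65 Å long (bond order 0.96).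

Still, the point at 99% of that stretch is not the path's end: its energy stands 16.7 kcal/mol above the minimum at the product end of the path. Over the step the calculation finds a -44.5 kcal/mol reaction energy in electronic energy between the minima at the two ends of the path at B3LYP-D3(BJ)/def2-SVP in the gas phase. B3LYP-D3(BJ)/def2-SVP puts this step's reaction energy too high: on the same geometries ωB97M-V/def2-TZVP gives -52.4 kcal/mol.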